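On the board we draw `[C@H:3]1([NH:10]C(=O)c2nc3CCN(C)Cc3s2)[C@H:11]([CH2:8][C@H:9]([CH2:5][CH2:1]1)[C:7](=[O:2])O)[NH:4]C(c1[nH]c2ccc(cc2c1)Cl)=O`. We begin at the methyl on the ring nitrogen of the saturated ring fused to the thiazole, cross the thiazole to its amide carbonyl, and arrive at N10, which carries H10 and joins C3. From C3 we walk the carbon ring C3-C1-C5-C9-C8-C11, passing the acid carbon C7 on C9 and ending at N4 on C11, whose amide leads out to the chlorinated indole. The step is a cyclohexane ring moving out of its chair. In the chair, N10 on C3 is axial, C7 on C9 is equatorial and N4 on C11 is equatorial. A chair with an axial group need not be the lower of the ring's two chairs. The ring starts as a chair and finishes as a twist-boat. We take the path from this single source. Coordinates and energies rest on OrbMol v2 (a neural network potential).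

The forecaster took the bare carbon ring as the baseline, reasoning that leaving the chair meant passing a crest with several eclipsed bonds and then dropping into a twist-boat about halfway up that crest, and judged that the substituents would alter this only mildly. The forecaster saw the axial amide nitrogen N10 as carrying some strain from hydrogens on the same face, while N4 and C7 seemed comfortable. N10 and N4 sat gauche on adjacent carbons, and the forecaster supposed that the two amides could hold an internal hydrogen bond that stabilised the start yet largely survived the twist, with the torsion about C3-C11 staying gauche. Relief of the axial strain was thought to trim the end energy, and C3 and C9 lying across the ring suggested that the amide on N10 and the acid might come nearer for a weak extra contact, though the equatorial groups lost their ideal placing and the large amide arms had to swing. At the crest, the forecaster weighed eclipsing around C3-C11, which bears two large groups, against the relieved axial strain. The forecast was a barrier slightly below or near the parent value and an end state a little lower than the parent's.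

Now we turn to the calculated path. The scale is gas-phase electronic energy, from the first minimum, save where noted. We read off a climb of 8.4 kcal/mol in electronic energy to the saddle point. The path began from one initial conformer. The guess for the barrier in electronic energy, 10.0 kcal/mol, ended up 1.6 kcal/mol too high. On the free-energy line we write 9.2 kcal/mol as the free energy of activation at 298 K (Grimme's treatment of low modes). Counted from the start, the final form is 4.2 kcal/mol higher in electronic energy. The guess for end minus start in electronic energy, 4.5 kcal/mol, ended up 0.3 kcal/mol too high. The free energy of the step at 298 K comes to 4.5 kcal/mol. We also write down a barrier of 4.2 kcal/mol in electronic energy for the way back. In the chair the total pucker of the ring is 0.58 Å, at the saddle point 0.58 Å, in the twist-boat 0.74 Å. We follow H10 on N10 and O2 on the acid group at C7 along the path. In the chair the distance H10···O2 is 4.4 Å, at the transition state 2.3 Å, in the twist-boat 2.2 Å. The potential imitates ωB97M-V with def2-TZVPD. We leave the board with this path alone drawn. Other ways out of this chair, and the other chair, were not computed.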